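What did the forecaster have? It saw the structures, the bonds that change, the level and the medium. It saw no number of the calculation. I write the reaction down before anything else: `CO[CH:3]=[CH2:10].Fc1c(F)c(F)c([C:6](=[O:1])[O:5][OH:2])c(F)c1F>>CO[C@H:3]1[CH2:10][O:2]1.Fc1c(F)c(F)c([C:6]([OH:1])=[O:5])c(F)c1F`.

As drawn, from left to right, this step is an epoxidation of an alkene by a peracid (the Prilezhaev reaction).

Partner A is `[CH2:10]=[CH:3]OC`, which bears C3 and C10, and partner B is `[O:1]=[C:6]([O:5][OH:2])c1c(F)c(F)c(F)c(F)c1F`, which bears O1, O2, H2, O5 and C6.

I read the drawing atom by atom. C3 carries the methoxy group and is double-bonded to C10. C10 is the methylene end. On the other molecule, C6 sits on a ring that bears five fluorine atoms. C6 carries O1 as its carbonyl oxygen and O5 as its other oxygen. O5 is bonded to O2, and O2 carries H2.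

Now I go through the changes. Three bonds must form: C10-O2, C3-O2 and H2-O1. Two must break: O2-H2 and O2-O5. C10-C3 drops to a single bond. O5-C6 rises to a double bond, and C6-O1 drops to a single bond. O2 ends up on both carbons of the alkene. H2 ends up on O1. All of this happens in one step as drawn.

Now the forecaster's reasoning. The forecaster reasoned that the methoxy group on C3 would make the alkene electron-rich. It reasoned that the fluorinated ring would make O2 a much better electrophile. The forecaster concluded that this pairing should give a barrier well below that of an unactivated alkene. The forecaster expected a strongly exothermic reaction with an excellent electrophile to have an early transition state. The proton should still sit essentially on O2 at the saddle point. O2-H2 would stay near its normal length. The forecaster expected H2-O1 to be a fairly long contact. The forecaster thought that proton transfer would have barely begun.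

I turn to the calculation, and I start with the energy. Unless something else is named, barriers are counted from the complex of the two partners and given in electronic energy, in the gas phase, at ωB97M-V/def2-TZVP//B3LYP-D3(BJ)/def2-SVP.

How high is the saddle point? In the calculation, with the saddle point and the minima on both sides kept as optimised at B3LYP-D3(BJ)/def2-SVP, the barrier in electronic energy above the complex of the two partners in the gas phase comes to 16.1 kcal/mol at B3LYP-D3(BJ)/def2-SVP, 13.9 kcal/mol at B3LYP-D3(BJ)/6-31G(d), 28.2 kcal/mol at M06-2X/6-31G(d), 24.5 kcal/mol at ωB97X-D/def2-SVP and 24.4 kcal/mol at ωB97M-V/def2-TZVP. The blind forecast of 10.0 kcal/mol for the barrier in electronic energy above the complex of the two partners at ωB97M-V/def2-TZVP//B3LYP-D3(BJ)/def2-SVP in the gas phase was 14.4 kcal/mol too low.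

I also want the far end of the path. The step carries a reaction energy of -53.9 kcal/mol between the minima at the two ends of the path, in electronic energy at ωB97M-V/def2-TZVP//B3LYP-D3(BJ)/def2-SVP in the gas phase.

Where does the climb go? I pull the saddle point apart into its two molecules and look at each one. The electronic distortion energy of partner A at B3LYP-D3(BJ)/def2-SVP in the gas phase, 2.1 kcal/mol, is smaller than that of partner B, 23.4 kcal/mol. Against this distortion stands an electronic interaction energy of -19.0 kcal/mol between the two distorted partners at the transition state at B3LYP-D3(BJ)/def2-SVP in the gas phase.

Before I go to the bonds, I fix the terms. Charges are IAO charges and bond orders are Wiberg bond orders in the IAO basis, at B3LYP-D3(BJ)/def2-SVP.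

Next comes the traffic of charge between the molecules. Partner A has given up 0.36 e of charge at the transition state, and partner B has taken up 0.36 e of charge at the transition state. I check one atom at the reactant end and at the transition state. O5 goes from a charge of -0.15 e on O5 at the reactant end of the path to a charge of -0.32 e on O5 at the transition state.

Now the proton. The bond to look at is O2-H2. The path opens with O2-H2 measuring 0.99 Å at the reactant end of the path and arrives at O2-H2 measuring 1.00 Å at the transition state. The forecast of 1.00 Å for O2-H2 was exactly right, which counts as a hit.

The other side of the proton is O1. The saddle point has H2-O1 measuring 1.73 Å. The forecast of 1.65 Å for H2-O1 was 0.08 Å too short, which counts as a hit.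

I move on to the heavy atoms. The oxygen-oxygen bond shows O2-O5 measuring 1.43 Å at the reactant end of the path and then O2-O5 measuring 1.81 Å at the transition state. Then I look at the two carbons that receive O2. C10-O2 at the transition state, 2.03 Å, is shorter than C3-O2, 2.43 Å. The bond orders say the same thing in another unit: the bond order of C3-O2 at the transition state, 0.12, is smaller than that of C10-O2, 0.34. On O2 itself, the bond order of O2-O5 at the transition state, 0.53, is smaller than that of O2-H2, 0.75.

How far has each bond come? I take the carbons, then the oxygen-oxygen bond, then the proton. C10-O2 has covered 37% of the way to its product bond order at the transition state, and C3-O2 has covered 14% of the way to its product bond order. O2-O5 has covered 46% of the way to its product bond order. H2-O1 has covered 6% of the way to its product bond order, and O2-H2 has covered 5% of the way to its product bond order.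

Now the sequence. Along the path the bonds change in one stage. Along the path C3-O2 lags behind C10-O2. Along the path H2-O1 and O2-H2 change together. The calculation also has a synchronicity of 0.54 at the transition state.

One overall figure remains. The several forming and breaking bonds have made 22% of their change in bond order on average at the transition state. The blind forecast that the transition state would be early holds: this is an early transition state.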